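Take what sits on and next to the reacting atoms in the reaction as drawn: `C[N+:3](C)([C@H:4](CC#N)[CH3:9])[O-:8]>>N#CC[CH:4]=[CH2:9].C[N:3](C)[OH:8]`. As drawn, from left to right, this step is a Cope elimination. The reactant, `[CH3:9][C@@H:4](CC#N)[N+:3](C)(C)[O-:8]`, is a small open-chain amine oxide. Its nitrogen, N3, carries a formal positive charge and holds four groups: two methyl groups, the oxygen O8 with its formal negative charge, and the carbon C4. C4 is a stereocentre. Besides N3, it bears one hydrogen, the carbon C9 and a cyanomethyl arm, which is a methylene group ending in the cyano group. C9 is a plain methyl group, and one of its three hydrogens is the named H9. The cyano group is joined to C4 through that methylene and carries no label. None of its bonds changes in this step, and the two methyl groups on N3 also stay as they are.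

Now the bonds. The H9-C9 bond breaks and the H9-O8 bond forms, which moves H9 from carbon to oxygen. The C4-N3 bond breaks, and the molecule parts in two. The C9-C4 bond rises to a double bond. The drawing puts all of these changes in one step, with no intermediate between its two sides. One product is `[CH2:9]=[CH:4]CC#N`, with a new terminal double bond, one hydrogen on C4 and two on C9. The other is `C[N:3](C)[OH:8]`, in which N3 is neutral and O8 bears the former H9. Both products are drawn without formal charges.

Both barriers are electronic energies in the gas phase, counted from the reactant at its lowest located minimum, on geometries from B3LYP-D3(BJ)/def2-SVP. +0.6 kcal/mol: by so much this step's barrier moves from B3LYP/def2-SVP, 18.6 kcal/mol, to B3LYP-D3(BJ)/def2-SVP, 19.2 kcal/mol. Eight of ten of the 58 steps of its class computed alike show a move between -0.2 kcal/mol and +1.3 kcal/mol, with a median of +0.6 kcal/mol: this step lies inside that span. Add the class's median to a barrier at B3LYP/def2-SVP: in eight of ten or more of these steps the sum lay within 0.8 kcal/mol of the barrier at B3LYP-D3(BJ)/def2-SVP; on a next step of the class allow for as much. For this step too the sum came within the allowance: 19.2 kcal/mol, 0.0 kcal/mol from its barrier at B3LYP-D3(BJ)/def2-SVP; taken as it is, the barrier at B3LYP/def2-SVP misses that at B3LYP-D3(BJ)/def2-SVP by 0.6 kcal/mol; this step is itself among the 58 steps counted. This step's barrier is better taken from ωB97M-V/def2-TZVP, which on the same geometries gives 27.9 kcal/mol.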